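Which groups sit on the reacting atoms? In the step `CC(=O)[CH:6]=[N+:8]=[N-:9].CCC(=O)[C:2](C)=[CH2:5]>>CCC(=O)[C@:2]1(C)[C@@H:6](C(C)=O)[N:8]=[N:9][CH2:5]1`, C6 bears an acetyl group and one hydrogen and is joined to N8, with N9 at the end of the chain, while C2 bears a methyl group and a ketone group and C5 is a methylene end.

As drawn, from left to right, this step is a 1,3-dipolar cycloaddition of a diazo compound to an alkene.

Two bonds form, C6-C2 and N9-C5. C6-N8 drops to a single bond, and C2-C5 drops to a single bond. The product holds a ring of five atoms: C2, C6, N8, N9 and C5.

What should this cost? The forecaster reasoned that C6 would be the nucleophilic end of the dipole and that C5 would be the electron-poor carbon of the alkene. It expected the drawn pairing, with C6 on the substituted carbon C2, to be mismatched. The acetyl group on C6 should also make that carbon less nucleophilic. That group would have to approach a carbon already bearing two substituents, and this should raise the barrier further. The forecaster reasoned that trading two pi bonds for two sigma bonds should make the step clearly exothermic. It thought the new quaternary center and the eclipsing in the ring would take back some of that gain.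

How high is the barrier, then? What follows is electronic energy at ωB97M-V/def2-TZVP on geometries from B3LYP-D3(BJ)/def2-SVP in the gas phase, with each barrier counted from the separated molecules, wherever nothing else is named. The calculation places the saddle point at a barrier of 17.3 kcal/mol in electronic energy above the separated molecules at ωB97M-V/def2-TZVP//B3LYP-D3(BJ)/def2-SVP in the gas phase. The blind forecast of 23.0 kcal/mol for the barrier in electronic energy above the separated molecules at ωB97M-V/def2-TZVP//B3LYP-D3(BJ)/def2-SVP in the gas phase turned out 5.7 kcal/mol too high.

Which kind of energy is meant? The first correction brings a barrier of 18.9 kcal/mol in electronic energy with zero-point energy above the separated molecules at ωB97M-V/def2-TZVP//B3LYP-D3(BJ)/def2-SVP in the gas phase. The enthalpy of activation is the heat content of the saddle point minus that of the starting molecules, with vibrational and thermal energy included. Its value here is a barrier of 18.2 kcal/mol in enthalpy above the separated molecules at ωB97M-V/def2-TZVP//B3LYP-D3(BJ)/def2-SVP in the gas phase. Next comes a barrier of 32.7 kcal/mol in free energy (harmonic, 1 atm) above the separated molecules at ωB97M-V/def2-TZVP//B3LYP-D3(BJ)/def2-SVP in the gas phase. The treatment of the low modes gives a barrier of 33.1 kcal/mol in free energy (low modes after Grimme, 1 atm) above the separated molecules at ωB97M-V/def2-TZVP//B3LYP-D3(BJ)/def2-SVP in the gas phase. The standard state gives a barrier of 30.8 kcal/mol in free energy (harmonic, 1 M) above the separated molecules at ωB97M-V/def2-TZVP//B3LYP-D3(BJ)/def2-SVP in the gas phase. Both changes at once give a barrier of 31.2 kcal/mol in free energy (low modes after Grimme, 1 M) above the separated molecules at ωB97M-V/def2-TZVP//B3LYP-D3(BJ)/def2-SVP in the gas phase.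

From where is the barrier counted? So far the zero has been the separated molecules. The two partners also form a complex at the reactant end of the path, and that minimum is a starting point of its own. This second zero gives a barrier of 23.9 kcal/mol in electronic energy above the complex of the two partners at ωB97M-V/def2-TZVP//B3LYP-D3(BJ)/def2-SVP in the gas phase. The same zero serves for a barrier of 26.9 kcal/mol in free energy (harmonic, 1 atm) above the complex of the two partners at ωB97M-V/def2-TZVP//B3LYP-D3(BJ)/def2-SVP in the gas phase. Counted from the complex of the two partners the barrier in electronic energy at B3LYP-D3(BJ)/def2-SVP in the gas phase is 8.9 kcal/mol higher than counted from the separated molecules. One caution: in a basis of this size each partner borrows the other's basis functions once the two are close, which lowers the complex and the transition state by a few kcal/mol against the separated molecules (basis-set superposition).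

Where does the step lead? The path has a reaction energy of -23.3 kcal/mol in electronic energy between the minima at the two ends of the path at ωB97M-V/def2-TZVP//B3LYP-D3(BJ)/def2-SVP in the gas phase. The same path shows a reaction energy of -14.9 kcal/mol in electronic energy between the minima at the two ends of the path at B3LYP-D3(BJ)/def2-SVP in the gas phase. The step has a reaction energy of -29.9 kcal/mol in electronic energy between the separate, relaxed molecules of the two sides at ωB97M-V/def2-TZVP//B3LYP-D3(BJ)/def2-SVP in the gas phase. The blind forecast of -31.0 kcal/mol for the reaction energy in electronic energy between the separate, relaxed molecules of the two sides at ωB97M-V/def2-TZVP//B3LYP-D3(BJ)/def2-SVP in the gas phase turned out 1.1 kcal/mol too low, which counts as a hit.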